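Which bonds change in the step `N#CC[C@@H:2]([CH3:9])[O:7][CH:3]=[O:1]>>N#CC[CH:2]=[CH2:9].[O:7]=[CH:3][OH:1]`, and what stands at the reacting atoms?

As drawn, from left to right, this step is an ester pyrolysis (syn elimination of an acid from a carboxylic or carbonic ester).

The bond H9-O1 has to be made, and the bonds H9-C9 and C2-O7 have to be broken. On the left stands one molecule, a formate ester: O7 joins C2 to the formyl carbon C3, which carries one hydrogen and the carbonyl oxygen O1. C2 is a stereocentre and bears a hydrogen, the methyl carbon C9 and a cyanomethyl group. H9 is one of the three hydrogens on C9. On the right stand two molecules. One is a nitrile, a terminal alkene with its cyanomethyl group on C2, in which C9-C2 rises to a double bond. The other is formic acid, in which O7-C3 rises to a double bond and C3-O1 drops to a single bond. H9 passes from C9 to O1. At the transition state the reacting atoms form a ring of six atoms.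

All energies are electronic energies in the gas phase; only the level of the energy changes: the geometries are those of B3LYP-D3(BJ)/def2-SVP; each reaction energy is taken between the separate, relaxed molecules of the two sides. The reaction energy of this step is 23.4 kcal/mol at B3LYP-D3(BJ)/def2-SVP, 20.7 kcal/mol at ωB97M-V/def2-TZVP; the shift is -2.7 kcal/mol. In this class, with 220 steps counted, the median shift is -2.0 kcal/mol and eight of ten fall between -3.3 kcal/mol and -0.9 kcal/mol; this step, one of those counted, lies inside that span. Given a further step of the class, take 2.0 kcal/mol off its reaction energy at B3LYP-D3(BJ)/def2-SVP to estimate the one at ωB97M-V/def2-TZVP, with a margin of 1.3 kcal/mol, that span's farthest reach from its median; the margin is on the shift between the two levels alone, not on how accurate either level is. Applied to this step, the rule turns 23.4 kcal/mol into 21.4 kcal/mol (less 2.0 kcal/mol), against 20.7 kcal/mol at ωB97M-V/def2-TZVP; 0.7 kcal/mol apart, inside the margin.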